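`[CH:8]#[CH:3].O=C(O)/[C:1](=[N:5]\O)[NH2:6]`

What has to happen to the bonds? Two bonds form, N5-C3 and C8-H6, and one breaks, N6-H6. The two molecules are `[CH:8]#[CH:3]` and `O=C(O)/[C:1](=[N:5]\O)[NH2:6]`; the result is `[H]/[N:6]=[C:1](\C(=O)O)[N:5](O)[CH:3]=[CH2:8]`. Read off the drawings: H6 leaves the amino nitrogen N6 and ends on C8 of the alkyne, while the oxime nitrogen N5 takes hold of the other alkyne carbon, C3. Alongside, C1-N6 rises to a double bond, N5-C1 drops to a single bond, and the triple bond C3-C8 is drawn double in the product. At the saddle point the reacting atoms form a ring of six atoms.

A barrier is always a number at some level. What convention do the energies here keep? It is this one: what follows is electronic energy at B3LYP-D3(BJ)/def2-SVP in the gas phase wherever nothing else is named, with each barrier counted from the separated molecules. The saddle point and the minima on both sides were optimised at B3LYP-D3(BJ)/def2-SVP; each other level is a single point on those structures.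

How far does the barrier move when the dispersion term is taken away? How far does it move at another level altogether? And which way does each shift go?

On the dispersion term, the calculation finds that at B3LYP-D3(BJ)/def2-SVP, in electronic energy, the D3(BJ) dispersion term lowers the barrier, counted from the separated molecules, by 4.2 kcal/mol. For the change of level, going from B3LYP-D3(BJ)/def2-SVP to M06-2X/def2-TZVP//B3LYP-D3(BJ)/def2-SVP, in electronic energy in the gas phase, raises the barrier, counted from the separated molecules, by 8.3 kcal/mol.

What, then, are the barriers themselves? Computed in that order of levels, with the saddle point and the minima on both sides kept as optimised at B3LYP-D3(BJ)/def2-SVP, the barrier in electronic energy above the separated molecules in the gas phase comes to 20.4 kcal/mol at B3LYP-D3(BJ)/def2-SVP, 24.5 kcal/mol at B3LYP/def2-SVP and 28.7 kcal/mol at M06-2X/def2-TZVP.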